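`CC(C)/[CH:6]=[S+:5]/[O-:2].C[C:7](c1ncco1)=[CH2:3]>>CC(C)[C@H:6]1[S:5][O:2][C@:7](C)(c2ncco2)[CH2:3]1`

`CC(C)/[CH:6]=[S+:5]/[O-:2].C[C:7](C1CC1)=[CH2:3]>>CC(C)[C@H:6]1[S:5][O:2][C@:7](C)(C2CC2)[CH2:3]1`

Read from left to right, both reactions drawn here are of one class: each is a 1,3-dipolar cycloaddition of a sulfine (a thiocarbonyl oxide) to an alkene.

The single change between the two drawings is the group on C7: an oxazol-2-yl ring in the oxazol-2-yl member, a cyclopropyl ring in the cyclopropyl member. The oxazol-2-yl group is a ring of five atoms holding one oxygen and one nitrogen, attached to C7 through the carbon that stands between those two. The cyclopropyl group is a ring of three carbons, attached through one of them. Everything else is common to the two members. In the sulfine, C6 carries an isopropyl group and a hydrogen and is double-bonded to S5, and S5 is bonded to O2; S5 is drawn with a positive charge and O2 with a negative one. The alkene has its double bond between C7 and the methylene end C3, and C7 also bears a methyl group. Two new bonds form, C6-C3 and O2-C7, so the atom that bears the changed group takes one of them and its neighbour C3 takes the other. C3-C7 drops to a single bond, and C6-S5 drops to a single bond. No bond breaks outright in the drawing. Each product is an uncharged ring of five atoms, C6, S5, O2, C7 and C3, with sulfur and oxygen side by side.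

The zero of both barriers is the separated molecules; no lower barrier is named where the two lie within 1.0 kcal/mol; all barriers here are electronic energies from one level, B3LYP-D3(BJ)/def2-SVP; no structure is optimised anew in the solvent model: the geometries are the gas-phase ones. The oxazol-2-yl member's barrier stands at 3.6 kcal/mol and the cyclopropyl member's at 6.0 kcal/mol in the gas phase; the oxazol-2-yl member's is the lower by 2.4 kcal/mol. For the oxazol-2-yl member the barrier in a conductor-like polarizable continuum model of acetonitrile is 5.5 kcal/mol, for the cyclopropyl member it is 7.1 kcal/mol; between the two lies a gap of 1.6 kcal/mol, the oxazol-2-yl member being the lower. With the change of medium the oxazol-2-yl member's barrier moves by +1.9 kcal/mol and the cyclopropyl member's by +1.1 kcal/mol; with its sign, as the cyclopropyl member's barrier less the oxazol-2-yl member's, the gap reads +2.4 kcal/mol and then +1.6 kcal/mol: a move of 0.8 kcal/mol. Among 436 counted pairs that 356 reactions of the class form, a barrier's move has a median size of 2.2 kcal/mol, a gap's move one of 0.7 kcal/mol, and eight of ten gaps move by no more than 1.1 kcal/mol; where the gap is called in the gas phase, in 297 pairs, the order holds in the conductor-like model of acetonitrile in 252, turns in none and is too close to call in 45; this pair is one of those counted. Should a further pair of this class come up, what the gap is in the gas phase serves as the estimate in the conductor-like model of acetonitrile, and eight of ten stay within 1.1 kcal/mol of that; a barrier by itself moves by 2.2 kcal/mol in the median, at least twice as far as a gap (0.7 kcal/mol); these numbers leave aside how near the continuum model comes to the truth. The gap of this pair moves by 0.8 kcal/mol, which lies within the 1.1 kcal/mol that covers eight cases of ten; the order of the two holds, with the oxazol-2-yl member the lower in the gas phase as in the conductor-like model of acetonitrile.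

How often such an estimate holds was counted on some computed cases of the class; for further cases it may hold less often.

Each member's transition state is the endo one; the exo paths are not compared here. Endo and exo go by the alkene's methyl group here, and not by the group that is varied. Oxidised sulfur needs a larger basis than def2-SVP. The gas-phase barriers are better taken from ωB97M-V/def2-TZVP, which on the same geometries gives 15.5 kcal/mol for the oxazol-2-yl member and 16.5 kcal/mol for the cyclopropyl member. By those values the two barriers are too close to rank. In acetonitrile, by the same solvent shifts as above, they become 17.4 kcal/mol for the oxazol-2-yl member and 17.6 kcal/mol for the cyclopropyl member, so there the two barriers are too close to rank.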